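`COC(=O)[C:1]#[N+:3][N-:9]C.N#C[C:7](C#N)=[CH2:5]`

An ester group sits on C1 and a methyl group on N9, and two cyano groups sit on C7, in the reaction `COC(=O)[C:1]#[N+:3][N-:9]C.N#C[C:7](C#N)=[CH2:5]>>COC(=O)[C:1]1=[N:3][N:9](C)[CH2:5][C:7]1(C#N)C#N`. The step drawn here, read from left to right, is a 1,3-dipolar cycloaddition of a nitrile imine to an alkene. The nitrile imine `COC(=O)[C:1]#[N+:3][N-:9]C` has a reacting chain of three atoms: C1, N3 and N9. As drawn, C1 is triple-bonded to N3, which carries a formal positive charge, and N3 is singly bonded to N9, which carries a formal negative charge. C1 has the ester group as its one substituent, attached through the carbonyl carbon, and the ester ends in a methoxy group. N9 has the methyl group as its one substituent, and N3 carries none. The alkene `N#C[C:7](C#N)=[CH2:5]` has a double bond between C7 and C5. C7 holds both cyano groups, and C5 is a methylene end with two hydrogens. Two bonds form in this step, C1-C7 and N9-C5: the carbon of the chain that bears the ester group binds the carbon that bears the cyano groups, and the nitrogen that bears the methyl group binds the methylene end. C7-C5 drops to a single bond. C1-N3, a triple bond as drawn in the nitrile imine, is a double bond in the product. At the saddle point the reacting atoms form a ring of five atoms. The product `COC(=O)[C:1]1=[N:3][N:9](C)[CH2:5][C:7]1(C#N)C#N` holds a new ring of five atoms, closed by the two new bonds, and N3 and N9 carry no formal charge in it. C1 now bears the ester group and a double bond to N3, C7 bears its two cyano groups and two ring carbons, and N9 bears its methyl group and two ring atoms. Counted from the complex of the two partners: electronic energies, gas phase, geometries from B3LYP-D3(BJ)/def2-SVP throughout. At B3LYP-D3(BJ)/def2-SVP the saddle point lies 3.6 kcal/mol below the separated molecules and above the complex to which they first bind, 9.9 kcal/mol below them: the barriers here count from that complex. One caution: in a basis of this size each partner borrows the other's basis functions once the two are close, which lowers the complex and the transition state by a few kcal/mol against the separated molecules (basis-set superposition). 6.3 kcal/mol at B3LYP-D3(BJ)/def2-SVP, 7.2 kcal/mol at B3LYP-D3(BJ)/def2-TZVP: this step's barrier moves by +0.9 kcal/mol between the two. For that change the class's median is +0.7 kcal/mol over 285 steps computed alike; eight of ten lie between +0.1 kcal/mol and +1.5 kcal/mol; this step lies inside that span. For a next step of this class computed alike: add the class's median to the barrier at B3LYP-D3(BJ)/def2-SVP and allow for 0.8 kcal/mol: in eight of ten or more of these steps the sum lay that near the barrier at B3LYP-D3(BJ)/def2-TZVP. For this step the sum is 7.0 kcal/mol and the barrier at B3LYP-D3(BJ)/def2-TZVP 7.2 kcal/mol: 0.2 kcal/mol apart, within the allowance; without the median added the miss is 0.9 kcal/mol; this step is one of the 285 steps counted.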